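`F/[CH:3]=[CH:8]/[CH:4]=[CH2:5].Fc1ccc([CH:2]=[O:6])cc1`

Six atoms carry the whole change: C2, C3, C8, C4, C5 and O6 form a ring of six at the saddle point, and the approach is exo. Four of them come from the diene `F/[CH:3]=[CH:8]/[CH:4]=[CH2:5]`, whose fluorine stands on C3. The other two are the carbonyl carbon and oxygen of the aldehyde `Fc1ccc([CH:2]=[O:6])cc1`.

Which bonds must change to give `Fc1ccc([C@@H:2]2[C@@H:3](F)[CH:8]=[CH:4][CH2:5][O:6]2)cc1`? Two bonds form: C3-C2 is a new bond from the fluorinated end of the diene to the carbonyl carbon, and C5-O6 is a new bond from the methylene end to the oxygen. C3-C8 drops to a single bond, and C4-C5 drops to a single bond as well. C8-C4 rises to a double bond. C2-O6 drops to a single bond. The product as drawn holds a six-membered ring with one oxygen in it.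

How high does the saddle point lie, and from where is that counted? The convention comes before any number: barriers are counted from the separated molecules; unless something else is named they are given in electronic energy, in the gas phase, at B3LYP-D3(BJ)/def2-SVP. The saddle point and the minima on both sides were optimised at B3LYP-D3(BJ)/def2-SVP, and every other level named below is a single point on those structures. The optimised structures give a barrier of 22.4 kcal/mol in electronic energy above the separated molecules at B3LYP-D3(BJ)/def2-SVP in the gas phase, and the ring closure comes with a reaction energy of -21.7 kcal/mol in electronic energy between the separate, relaxed molecules of the two sides at B3LYP-D3(BJ)/def2-SVP in the gas phase.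

What does another basis set of like size say, with the functional kept? The single points yield a barrier of 21.7 kcal/mol in electronic energy above the separated molecules at B3LYP-D3(BJ)/6-31G(d)//B3LYP-D3(BJ)/def2-SVP in the gas phase. As for the shift, set against B3LYP-D3(BJ)/def2-SVP, B3LYP-D3(BJ)/6-31G(d)//B3LYP-D3(BJ)/def2-SVP moves the barrier, counted from the separated molecules, by 0.7 kcal/mol, which counts as about the same, both in electronic energy in the gas phase.

And the triple-zeta basis set? Here the calculation finds a barrier of 26.8 kcal/mol in electronic energy above the separated molecules at B3LYP-D3(BJ)/def2-TZVP//B3LYP-D3(BJ)/def2-SVP in the gas phase, beside a reaction energy of -15.0 kcal/mol in electronic energy between the separate, relaxed molecules of the two sides at B3LYP-D3(BJ)/def2-TZVP//B3LYP-D3(BJ)/def2-SVP in the gas phase. Set against B3LYP-D3(BJ)/def2-SVP, B3LYP-D3(BJ)/def2-TZVP//B3LYP-D3(BJ)/def2-SVP raises the barrier, counted from the separated molecules, by 4.4 kcal/mol, both in electronic energy in the gas phase.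

What comes of a change of functional with the geometry's own basis set kept? The result is a barrier of 20.7 kcal/mol in electronic energy above the separated molecules at PBE0-D3(BJ)/def2-SVP//B3LYP-D3(BJ)/def2-SVP in the gas phase, along with a reaction energy of -29.7 kcal/mol in electronic energy between the separate, relaxed molecules of the two sides at PBE0-D3(BJ)/def2-SVP//B3LYP-D3(BJ)/def2-SVP in the gas phase. Set against B3LYP-D3(BJ)/def2-SVP, PBE0-D3(BJ)/def2-SVP//B3LYP-D3(BJ)/def2-SVP lowers the barrier, counted from the separated molecules, by 1.7 kcal/mol, both in electronic energy in the gas phase.

One level remains, different in both functional and basis set. It returns a barrier of 30.4 kcal/mol in electronic energy above the separated molecules at ωB97X-D/def2-TZVP//B3LYP-D3(BJ)/def2-SVP in the gas phase, with a reaction energy of -21.0 kcal/mol in electronic energy between the separate, relaxed molecules of the two sides at ωB97X-D/def2-TZVP//B3LYP-D3(BJ)/def2-SVP in the gas phase. Set against B3LYP-D3(BJ)/def2-SVP, ωB97X-D/def2-TZVP//B3LYP-D3(BJ)/def2-SVP raises the barrier, counted from the separated molecules, by 8.0 kcal/mol, both in electronic energy in the gas phase.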